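Two bonds to hydrogen have to be made and two have to be broken in `CCC[C:3]1=[CH:9][CH2:13][CH2:10][CH:5]=[C:1]1C.[CH:11]#[CH:12]>>CCC[c:3]1[cH:9][cH:13][cH:10][cH:5][c:1]1C.[CH2:11]=[CH2:12]`: H13-C11 and H10-C12 form, while H13-C13 and C10-H10 break. As drawn, from left to right, this step is a transfer of two hydrogens from a cyclohexadiene to an alkyne, drawn as one step.

The hydrocarbon on the left carries a six-membered ring, with a propyl group and a methyl group on adjacent carbons. Those two groups stay where they are, on C3 and C1. In the same ring, C13 and C10 are neighbours, each carrying two hydrogens, and each gives one of them away. H13 goes to C11 and H10 goes to C12, the two carbons of the alkyne, and the triple bond C11-C12 becomes a double bond. The ring on the right is drawn as a benzene ring. The ring bonds C13-C10, C13-C9, C10-C5 and C1-C3, drawn single on the left, gain double-bond character, while C5-C1 and C3-C9, drawn double on the left, give up part of theirs.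

The structures say what has to change, and they leave the energy open. How high does the saddle point lie? From which starting point is that height counted, the two separated molecules or the complex that they form? And what becomes of the number when the same geometries are taken to other levels of theory?

For what comes next, energies are given in electronic energy at ωB97M-V/def2-TZVP//B3LYP-D3(BJ)/def2-SVP in the gas phase and a barrier is counted from the separated molecules, unless something else is named. The calculation arrives at a barrier that comes to 34.3 kcal/mol above the separated molecules, in electronic energy at ωB97M-V/def2-TZVP//B3LYP-D3(BJ)/def2-SVP in the gas phase.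

The other starting point is the complex of `CCCC1=CCCC=C1C` and `C#C`. The same saddle point then stands at a barrier that comes to 36.6 kcal/mol above the complex of the two partners, in electronic energy at ωB97M-V/def2-TZVP//B3LYP-D3(BJ)/def2-SVP in the gas phase. The two zeros can also be set apart on the level of the geometries: counted from the complex of the two partners the barrier in electronic energy at B3LYP-D3(BJ)/def2-SVP in the gas phase is 3.5 kcal/mol higher than counted from the separated molecules. The depth of the complex is no sharp number here: in a double-zeta basis close partners borrow each other's basis functions, and that lowers both the complex and the transition state by a few kcal/mol against the separated molecules.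

The next question concerns the energy method, with the geometries held fixed. Side by side, the barrier in electronic energy above the separated molecules in the gas phase, always with the saddle point and the minima on both sides as optimised at B3LYP-D3(BJ)/def2-SVP, comes to 23.1 kcal/mol at B3LYP-D3(BJ)/def2-SVP, 27.0 kcal/mol at B3LYP-D3(BJ)/def2-TZVP, 33.6 kcal/mol at M06-2X/6-311+G(d,p), 31.9 kcal/mol at M06-2X/6-31G(d) and 34.3 kcal/mol at ωB97M-V/def2-TZVP.

Each of these numbers can also be put against the level on which the structures were optimised. With B3LYP-D3(BJ)/def2-SVP as the reference, B3LYP-D3(BJ)/def2-TZVP//B3LYP-D3(BJ)/def2-SVP gives a barrier, counted from the separated molecules, that is 3.9 kcal/mol higher, in electronic energy in the gas phase. The comparison runs on through the remaining two entries. With B3LYP-D3(BJ)/def2-SVP as the reference, M06-2X/6-31G(d)//B3LYP-D3(BJ)/def2-SVP gives a barrier, counted from the separated molecules, that is 8.8 kcal/mol higher, in electronic energy in the gas phase. In the same way, with B3LYP-D3(BJ)/def2-SVP as the reference, M06-2X/6-311+G(d,p)//B3LYP-D3(BJ)/def2-SVP gives a barrier, counted from the separated molecules, that is 10.5 kcal/mol higher, in electronic energy in the gas phase.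

Where does the step lead, from the minimum at one end of the path to the minimum at the other? The step has a -50.6 kcal/mol reaction energy between the minima at the two ends of the path, in electronic energy at ωB97M-V/def2-TZVP//B3LYP-D3(BJ)/def2-SVP in the gas phase. The path shows a -55.8 kcal/mol reaction energy between the minima at the two ends of the path, in electronic energy at B3LYP-D3(BJ)/def2-SVP in the gas phase.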